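The reactant `C[C:2]1=[C:6]([N+](=O)[O-])[C:10](=[O:1])[C:8](=[O:5])[O:4]1` carries a methyl group and a nitro group on a five-membered ring. The methyl group stands on C2 and the nitro group on C6, and these two carbons share the ring double bond. Next to C6 lies C10, a carbonyl carbon bearing O1. C10 is joined to C8, a second carbonyl carbon bearing O5, and O4 links C8 back to C2. The step under discussion is `C[C:2]1=[C:6]([N+](=O)[O-])[C:10](=[O:1])[C:8](=[O:5])[O:4]1>>C[C:2]([C:6]([N+](=O)[O-])=[C:10]=[O:1])=[O:4].[C-:8]#[O+:5]`. The step drawn here, read from left to right, is a loss of carbon monoxide from a furan-2,3-dione to an alpha-oxoketene.

Two bonds break, O4-C8 and C8-C10, and both of them end at C8. No bond forms as drawn. C8 departs with O5 as carbon monoxide, and C8-O5 rises to a triple bond. In the remaining chain, O4-C2 rises to a double bond, C10-C6 rises to a double bond and C6-C2 drops to a single bond. C10 and O1 end up as the ketene terminus, and O4 ends up as the ketone oxygen on C2.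

The forecaster reasoned that the nitro group on C6 would conjugate with the new ketene and stabilise it. The forecaster argued that this group would make the ring electron-poor and prone to lose the carbonyl fragment. The forecaster inferred the height of the barrier from these effects. For the two breaking bonds, the forecaster judged C8-C10 to be the weaker and more polarisable sigma bond. The forecaster pictured the electron flow as starting at the lone pair of the ring oxygen and pushing toward C2. C8-C10 was therefore expected to stretch considerably more than O4-C8 and to stand further along in fractional bond order.

What does the saddle point look like? The two breaking bonds start from an O4-C8 distance of 1.41 Å at the reactant end of the path and a C8-C10 distance of 1.56 Å. The optimised transition state has O4-C8 at 2.16 Å and C8-C10 at 2.20 Å at the transition state. The guess that C8-C10 would stretch considerably more than O4-C8 does not hold, since O4-C8 has lengthened more. For the carbon-oxygen bond, the forecast of 1.80 Å for O4-C8 is 0.36 Å shorter than the calculated value. The forecast of 2.10 Å for C8-C10 is 0.10 Å shorter than the calculated value and counts as a hit.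

Distances alone leave open how far each bond has changed. By bond order is meant the Wiberg bond order in the IAO basis, by charge the IAO charge, at B3LYP-D3(BJ)/def2-SVP. In these terms, the bond order of O4-C8 at the transition state, 0.19, is smaller than that of C8-C10, 0.27. Expressed as progress, O4-C8 stands at 81% of its change in bond order at the transition state, while C8-C10 stands at 69% of its change in bond order. On the relative advance of the pair, the blind forecast that C8-C10 would be further along than O4-C8 at the transition state has the numbers leaning against it: they put O4-C8 ahead, though not by enough on every measure for a firm call. Within the remaining chain the same structure has an O4-C2 bond order of 1.69 at the transition state, a C10-C6 bond order of 1.38 and a C6-C2 bond order of 1.10. Along the path the bonds change in one stage. The two breaking bonds have made 75% of their change in bond order on average at the transition state, and the saddle point is late.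

How high is the climb to this structure? Unless something else is named, an energy here is an electronic energy with zero-point energy at ωB97X-D/def2-TZVP on geometries from B3LYP-D3(BJ)/def2-SVP in the gas phase, and a barrier is counted from the minimum at the reactant end of the path. The calculation gives a barrier of 26.7 kcal/mol in electronic energy with zero-point energy above the minimum at the reactant end of the path at ωB97X-D/def2-TZVP//B3LYP-D3(BJ)/def2-SVP in the gas phase. The blind forecast of 27.0 kcal/mol for the barrier in electronic energy with zero-point energy above the minimum at the reactant end of the path at ωB97X-D/def2-TZVP//B3LYP-D3(BJ)/def2-SVP in the gas phase lies 0.3 kcal/mol over the calculated value and counts as a hit. The step ends with a reaction energy of 9.4 kcal/mol in electronic energy with zero-point energy between the minima at the two ends of the path at ωB97X-D/def2-TZVP//B3LYP-D3(BJ)/def2-SVP in the gas phase.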